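What sits where in `C/[N+:1]([O-:3])=[CH:2]/c1cccc(Cl)c1.CC(=O)[C:7]#[CH:8]>>CC(=O)[C:7]1=[CH:8][C@@H:2](c2cccc(Cl)c2)[N:1](C)[O:3]1`: C2 carries a hydrogen and the chlorophenyl ring and is double-bonded to N1, which also carries a methyl group and O3. N1 has the formal plus charge and O3 the formal minus. On the other partner, C7 carries the acetyl group and C8 only a hydrogen, and the two share a triple bond.

The step drawn here, read from left to right, is a 1,3-dipolar cycloaddition of a nitrone to an alkyne.

C2-C8 and O3-C7 form, and C2-N1 drops to a single bond. The product is a ring of five atoms, and the triple bond becomes the double bond of that ring.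

The forecaster reasoned that the acetyl group would lower the unoccupied orbital of the alkyne and polarize it, making C8 the more electrophilic site. It mistakenly reasoned that the filled orbital of the nitrone would have its largest coefficient on C2, when in a nitrone that lies on the oxygen, and it inferred that this supposed matching would lower the barrier relative to an unactivated alkyne. The forecaster judged the net effect of the chlorophenyl ring on the barrier to be small. The forecaster reasoned that two new sigma bonds would be paid for with one pi bond of the alkyne and the pi bond of the nitrone. It thought the ring alkene should stay conjugated with the carbonyl and be much stabler than the triple bond partner. The forecaster expected the lost conjugation of the aryl ring to trim the gain somewhat.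

Now to the height of the climb. For the energies, unless the sentence names something else, read every energy as electronic energy at ωB97M-V/def2-TZVP on geometries from B3LYP-D3(BJ)/def2-SVP in the gas phase and every barrier as measured from the separated molecules. The calculation gives an 11.2 kcal/mol barrier at ωB97M-V/def2-TZVP//B3LYP-D3(BJ)/def2-SVP in the gas phase, in electronic energy, above the separated molecules. The blind forecast of 14.0 kcal/mol for the barrier in electronic energy above the separated molecules at ωB97M-V/def2-TZVP//B3LYP-D3(BJ)/def2-SVP in the gas phase proved 2.8 kcal/mol too high.

Zero-point energy is the vibrational energy that a structure retains even in its lowest vibrational state. With that term included, the saddle point has a 12.0 kcal/mol barrier at ωB97M-V/def2-TZVP//B3LYP-D3(BJ)/def2-SVP in the gas phase, in electronic energy with zero-point energy, above the separated molecules. Enthalpy brings an 11.7 kcal/mol barrier at ωB97M-V/def2-TZVP//B3LYP-D3(BJ)/def2-SVP in the gas phase, in enthalpy, above the separated molecules. Free energy brings a 24.6 kcal/mol barrier at ωB97M-V/def2-TZVP//B3LYP-D3(BJ)/def2-SVP in the gas phase, in free energy (harmonic, 1 atm), above the separated molecules. Treating the low modes differently gives a 25.7 kcal/mol barrier at ωB97M-V/def2-TZVP//B3LYP-D3(BJ)/def2-SVP in the gas phase, in free energy (low modes after Grimme, 1 atm), above the separated molecules. Changing the standard state gives a 22.7 kcal/mol barrier at ωB97M-V/def2-TZVP//B3LYP-D3(BJ)/def2-SVP in the gas phase, in free energy (harmonic, 1 M), above the separated molecules. The same change with the Grimme low modes gives a 23.8 kcal/mol barrier at ωB97M-V/def2-TZVP//B3LYP-D3(BJ)/def2-SVP in the gas phase, in free energy (low modes after Grimme, 1 M), above the separated molecules.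

Next, the method, with the structures held fixed. Level after level on the same structures (the saddle point and the minima on both sides, from B3LYP-D3(BJ)/def2-SVP), the barrier in electronic energy above the separated molecules in the gas phase reads 6.5 kcal/mol at B3LYP-D3(BJ)/def2-SVP, 13.8 kcal/mol at B3LYP/6-31G(d), 8.3 kcal/mol at M06-2X/6-31G(d), 4.6 kcal/mol at PBE0-D3(BJ)/def2-SVP and 11.2 kcal/mol at ωB97M-V/def2-TZVP. Each of the other levels also goes against the geometry's own. Set against B3LYP-D3(BJ)/def2-SVP, B3LYP/6-31G(d)//B3LYP-D3(BJ)/def2-SVP raises the barrier, counted from the separated molecules, by 7.3 kcal/mol; both barriers are in electronic energy in the gas phase. Set against B3LYP-D3(BJ)/def2-SVP, M06-2X/6-31G(d)//B3LYP-D3(BJ)/def2-SVP raises the barrier, counted from the separated molecules, by 1.8 kcal/mol; both barriers are in electronic energy in the gas phase. Set against B3LYP-D3(BJ)/def2-SVP, PBE0-D3(BJ)/def2-SVP//B3LYP-D3(BJ)/def2-SVP lowers the barrier, counted from the separated molecules, by 1.9 kcal/mol; both barriers are in electronic energy in the gas phase.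

Continuum solvent comes last. At B3LYP-D3(BJ)/def2-SVP, in electronic energy, a conductor-like polarizable continuum model of toluene in place of the gas phase raises the barrier, counted from the separated molecules, by 1.6 kcal/mol. With the other model, at B3LYP-D3(BJ)/def2-SVP, in electronic energy, the SMD (solvation model based on density) continuum model of toluene in place of the gas phase raises the barrier, counted from the separated molecules, by 1.8 kcal/mol. At B3LYP-D3(BJ)/def2-SVP, in electronic energy, a conductor-like polarizable continuum model of acetonitrile in place of the gas phase raises the barrier, counted from the separated molecules, by 2.9 kcal/mol. Likewise, at B3LYP-D3(BJ)/def2-SVP, in electronic energy, the SMD (solvation model based on density) continuum model of acetonitrile in place of the gas phase raises the barrier, counted from the separated molecules, by 2.6 kcal/mol.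

Finally, where the step leads. The step has a reaction energy of -41.9 kcal/mol at ωB97M-V/def2-TZVP//B3LYP-D3(BJ)/def2-SVP in the gas phase, in electronic energy, between the minima at the two ends of the path. The geometry's level gives a reaction energy of -35.6 kcal/mol at B3LYP-D3(BJ)/def2-SVP in the gas phase, in electronic energy, between the minima at the two ends of the path. The step also shows a reaction energy of -49.8 kcal/mol at ωB97M-V/def2-TZVP//B3LYP-D3(BJ)/def2-SVP in the gas phase, in electronic energy, between the separate, relaxed molecules of the two sides. The blind forecast of -36.0 kcal/mol for the reaction energy in electronic energy between the separate, relaxed molecules of the two sides at ωB97M-V/def2-TZVP//B3LYP-D3(BJ)/def2-SVP in the gas phase proved 13.8 kcal/mol too high.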